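I am looking at `CO/[CH:6]=[CH:2]/[CH:3]=[CH2:1].COC(=O)[C:9]#[C:5]C>>COC(=O)[C:9]1=[C:5](C)[C@@H:6](OC)[CH:2]=[CH:3][CH2:1]1`: how high is the barrier of this step, and what does its transition state look like?

On first seeing the structures, the forecaster reasoned that the methoxy group on C6 would push electron density through the chain and build it up chiefly at the far terminus C1. The ester group on C9 should draw density away and leave the remote carbon C5 as the more electrophilic site, with C9 the less electrophilic of the pair. The forecaster reasoned that pairing C1 with C9 and C6 with C5 would go against these polarities, and that this should lift the barrier above that of the best-matched route. It reasoned that the methoxy and ester groups would still narrow the frontier gap overall. For the lengths, the forecaster expected C1-C9 to be the shorter bond at the transition state, since C1 would have no substituent and the highest diene coefficient. C6-C5 should be the longer one, since it would bring a methoxy-bearing carbon up to a methyl-bearing carbon, and C6 would have the smaller coefficient. The forecaster judged that both distances would stay well away from their final single-bond lengths and that both molecules would be only partly distorted. It concluded that the transition state would be central.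

Now let us leave the forecast and go through the step patiently, one question at a time.

The step drawn here, read from left to right, is a Diels-Alder reaction with an alkyne as the dienophile.

Turning an acyl group about its bond to the alkyne carbon can give more than one saddle point, and only one of them is given here, so its barrier is not shown to be the lowest; in a check of twelve reactions of ester and ketone alkynes (b3lyp-d3bj with def2-svp, three starts each, one group turned) two or three were found, the next about as high as the lowest on ten.

For the names used from here on, partner A is `[CH2:1]=[CH:3]/[CH:2]=[CH:6]/OC`, which bears C1, C2, C3 and C6, and partner B is `C[C:5]#[C:9]C(=O)OC`, which bears C5 and C9. Read the drawing before any number. C6 carries the methoxy group, C5 the methyl group and C9 the ester group, while C1 is a bare methylene end. Two bonds form, C1-C9 and C6-C5, and the product has a ring of six atoms. In that ring C3-C2 rises to a double bond, C1-C3 and C2-C6 each drop to a single bond, and the triple bond C9-C5 becomes a double bond.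

How high is the climb to get there? The setting, unless another is named: electronic energy, ωB97M-V/def2-TZVP//B3LYP-D3(BJ)/def2-SVP, the gas phase, with a barrier measured from the separated molecules. The calculation arrives at a barrier of 21.9 kcal/mol above the separated molecules, in electronic energy at ωB97M-V/def2-TZVP//B3LYP-D3(BJ)/def2-SVP in the gas phase. The blind forecast of 21.0 kcal/mol for the barrier in electronic energy above the separated molecules at ωB97M-V/def2-TZVP//B3LYP-D3(BJ)/def2-SVP in the gas phase turned out 0.9 kcal/mol too low, which counts as a hit. Across the whole step, the energy balance is a reaction energy of -59.7 kcal/mol between the separate, relaxed molecules of the two sides, in electronic energy at ωB97M-V/def2-TZVP//B3LYP-D3(BJ)/def2-SVP in the gas phase.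

What about the saddle point itself? It has a single imaginary frequency of 417i cm-1. Of the stretching of the two forming bonds in the imaginary mode, C1-C9 makes up 58%.

Next, the distances, one bond at a time. The optimised structure has a C1-C9 distance of 2.20 Å at the transition state. The forecast of 2.15 Å for C1-C9 turned out 0.05 Å too short, which counts as a hit. Turning to the bond at the methoxy-bearing carbon, the computed geometry has a C6-C5 distance of 2.35 Å. The forecast of 2.35 Å for C6-C5 turned out exactly right, which counts as a hit. For scale, the finished ring has a C1-C9 distance of 1.51 Å at the product end of the path and a C6-C5 distance of 1.52 Å.

Lengths are one measure, and bond orders are another. How far have the bonds come at the saddle point? By bond order is meant the Wiberg bond order in the IAO basis, by charge the IAO charge, at B3LYP-D3(BJ)/def2-SVP. The new bonds carry a bond order of 0.32 for C1-C9 at the transition state and a bond order of 0.26 for C6-C5. In the old framework, the same structure has a bond order of 1.35 for C3-C2, a bond order of 1.53 for C1-C3 and a bond order of 1.46 for C2-C6. The former triple bond has a bond order of 2.37 for C9-C5. Along the path the bonds change in one stage. For the pair of new bonds, the step shows a synchronicity of 0.91 at the transition state. On average the two forming bonds stand at 29% of their change in bond order at the transition state. The blind forecast that the transition state would be central does not hold: this is an early transition state.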